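Student: How much does the barrier of this step move when the same geometries are taken to another level of theory?

Tutor: Let us begin with the structures as drawn. In `C[C:2]1=[N:1][NH:4]1` a three-membered ring holds C2, N1 and N4. C2 carries a methyl group and is doubly bonded to N1, and N4 carries the hydrogen H4. The partner `C[CH:7]=[CH2:8]` is an alkene whose C7 bears a methyl group, while C8 is the methylene end. The product is `C[C:2]1([CH:7](C)[CH3:8])[N:1]=[N:4]1`.

Now read off what has to happen. C2-C7 forms, which joins the ring carbon to the substituted alkene carbon. N4-H4 breaks and C8-H4 forms, so the hydrogen passes from nitrogen to the methylene end and turns it into a methyl group. C7-C8 drops to a single bond. Inside the small ring, C2-N1 drops to a single bond and N1-N4 rises to a double bond. At the saddle point the reacting atoms form a ring of five atoms.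

The saddle point and the minima on both sides were optimised at B3LYP-D3(BJ)/def2-SVP; each other level is a single point on those geometries. How high is the barrier at each level, and how does each of the other two levels shift it?

A convention comes before any energy: energies are given in electronic energy at B3LYP-D3(BJ)/def2-SVP in the gas phase, unless something else is named, and a barrier is counted from the separated molecules. For the climb itself, on the geometries optimised at B3LYP-D3(BJ)/def2-SVP, the saddle point's and those of the minima on both sides, the barrier in electronic energy above the separated molecules in the gas phase comes to 26.1 kcal/mol at M06-2X/def2-TZVP, 27.8 kcal/mol at ωB97M-V/def2-TZVP and 18.9 kcal/mol at B3LYP-D3(BJ)/def2-SVP.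

Then the shifts, one functional after another. As the calculation has it, going from B3LYP-D3(BJ)/def2-SVP to M06-2X/def2-TZVP//B3LYP-D3(BJ)/def2-SVP, in electronic energy in the gas phase, raises the barrier, counted from the separated molecules, by 7.1 kcal/mol. For the remaining functional, going from B3LYP-D3(BJ)/def2-SVP to ωB97M-V/def2-TZVP//B3LYP-D3(BJ)/def2-SVP, in electronic energy in the gas phase, raises the barrier, counted from the separated molecules, by 8.9 kcal/mol.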